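The frontier orbitals of the two partners open the analysis of the step `C[C:3](C)=[O+:7][O-:8].Fc1ccc(CC[SH:9])cc1>>C[C:3](C)([O:7][OH:8])[S:9]CCc1ccc(F)cc1`, in which partner A is `C[C:3](C)=[O+:7][O-:8]`, which bears C3, O7 and O8, and partner B is `Fc1ccc(CC[SH:9])cc1`, which bears H9 and S9. Partner A has the HOMO of partner A at -6.0 eV at B3LYP-D3(BJ)/def2-SVP and the LUMO of partner A at -1.6 eV at B3LYP-D3(BJ)/def2-SVP. Partner B has the HOMO of partner B at -6.4 eV at B3LYP-D3(BJ)/def2-SVP and the LUMO of partner B at -0.5 eV at B3LYP-D3(BJ)/def2-SVP. Which pairing of a filled orbital with an empty one has the narrower separation? In these two partners, the gap from the HOMO of partner A to the LUMO of partner B at B3LYP-D3(BJ)/def2-SVP, 5.5 eV, is larger than the gap from the HOMO of partner B to the LUMO of partner A at B3LYP-D3(BJ)/def2-SVP, 4.8 eV.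

The step drawn here, read from left to right, is an addition of the S-H bond of a single thiol molecule across a carbonyl oxide, computed in the gas phase.

The drawn structures define the bonding changes. In partner A, C3 bears two methyl groups and is doubly bonded to O7, which carries a formal positive charge; O7 is joined to O8, which carries a formal negative charge. In partner B, H9 is bonded to S9, and a chain of two methylene groups links S9 to a benzene ring with a fluorine substituent. Two bonds form, C3-S9 and O8-H9, while S9-H9 breaks, and C3-O7 drops to a single bond. Does the path pass through an intermediate, or does one transition state carry all of these changes? How far has each bond come at that point, and which partner gives electrons?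

On the first question, the path has a single stage. The transition state shows lengths of 2.63 Å for C3-S9 and 1.57 Å for O8-H9 and 1.45 Å for S9-H9 at the transition state. The ends of the path have S9-H9 at 1.37 Å at the reactant end of the path and C3-S9 at 1.87 Å at the product end of the path. To describe the progress of each bond, the bond orders are of Wiberg's kind, in the IAO basis and the charges are IAO charges, at B3LYP-D3(BJ)/def2-SVP. In this structure, C3-S9 has made 27% of its change in bond order at the transition state, and O8-H9 has made 21% of its change in bond order. For the breaking bond, S9-H9 has made 19% of its change in bond order. Comparing the two bonds to H9, O8-H9 and S9-H9 are about equally far along at the transition state, and along the path O8-H9 and S9-H9 change together. Across the whole set, the three forming and breaking bonds have made 22% of their change in bond order on average at the transition state, and the transition state is early. The direction of electron flow comes from the partner charges: partner B has given up 0.04 e of charge at the transition state, and partner A has taken up 0.04 e of charge at the transition state.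

What does it cost to bend each partner into shape? Unless the sentence names something else, read every energy as electronic energy at ωB97M-V/def2-TZVP on geometries from B3LYP-D3(BJ)/def2-SVP in the gas phase and every barrier as measured from the complex of the two partners. For the two distortions, the electronic distortion energy of partner B at B3LYP-D3(BJ)/def2-SVP in the gas phase, 5.4 kcal/mol, is smaller than that of partner A, 10.3 kcal/mol. Set against that cost is an electronic interaction energy of -24.5 kcal/mol between the two distorted partners at the transition state at B3LYP-D3(BJ)/def2-SVP in the gas phase. How high is the climb from the complex? The calculation gives a 5.0 kcal/mol barrier in electronic energy above the complex of the two partners at ωB97M-V/def2-TZVP//B3LYP-D3(BJ)/def2-SVP in the gas phase. Where does the step end? The path reaches `CC(C)(OO)SCCc1ccc(F)cc1`, with a reaction energy of -35.4 kcal/mol in electronic energy between the minima at the two ends of the path at ωB97M-V/def2-TZVP//B3LYP-D3(BJ)/def2-SVP in the gas phase.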